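The reactant is `C/[CH:3]=[CH:7]/[CH2:13][O:5][c:8]1[cH:1][cH:12][c:6](C(F)F)[cH:9][cH:2]1`, a benzene ring with two substituents on opposite carbons. C8 carries the ether oxygen O5, and C6 carries the difluoromethyl group. O5 is bonded to the methylene carbon C13, C13 to C7, and C7 by a trans double bond to C3, which bears a methyl group. Next to C8 in the ring stand C1 and C2, each with one hydrogen. The atoms C1, C8, O5, C13, C7 and C3 make a chain, and its two ends are the atoms to be joined.

What has to change? C1-C3 forms and O5-C13 breaks. C8-O5 rises to a double bond, which makes C8 the carbonyl carbon of a ring ketone. C13-C7 rises to a double bond, and C13 becomes the terminal carbon of a vinyl group. C7-C3 and C1-C8 each drop to a single bond. C1 ends up as a saturated ring carbon with one hydrogen, and the difluoromethyl group stays on C6. In the product, C1 and C3 each carry four different groups.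

Where does the fork lie? Both paths start from the same reactant, and both make C1-C3 and break O5-C13. They go by the shape of the transition state: the chair path ends in `[CH2:13]=[CH:7][C@@H:3](C)[C@@H:1]1[CH:12]=[C:6](C(F)F)[CH:9]=[CH:2][C:8]1=[O:5]`, and the boat path ends in `[CH2:13]=[CH:7][C@@H:3](C)[C@H:1]1[CH:12]=[C:6](C(F)F)C=C[C:8]1=[O:5]`. These two products are drawn with the same configuration at C3 and opposite configurations at C1.

Which of the two shapes should lie lower? The forecaster pictured the chair letting C3 and C1 approach staggered, with the methyl group on C3 resting away from the ring. It reasoned that the boat would lay the propenyl unit over the ring and eclipse the breaking and forming partial bonds. It thought that the methyl group on C3 would then press against the ring hydrogens. The difluoromethyl group on C6 should act on both shapes almost equally. The forecaster argued that the rigid ring would bring the two shapes somewhat closer, but that the boat should still carry a penalty. The forecaster expected that the chair transition state would lie below the boat transition state, and it guessed a definite gap between them.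

What follows is electronic energy at ωB97M-V/def2-TZVP on geometries from B3LYP-D3(BJ)/def2-SVP in the gas phase wherever nothing else is named, with each barrier counted from the reactant at its lowest located minimum. On the order of the two paths, the blind forecast that the chair path would have the lower barrier holds: the barrier in electronic energy above the reactant at its lowest located minimum at ωB97M-V/def2-TZVP//B3LYP-D3(BJ)/def2-SVP in the gas phase on the boat path, 42.8 kcal/mol, is higher than that on the chair path, 39.9 kcal/mol. The blind forecast of 4.0 kcal/mol for the gap by which the chair path would lie below the other, both barriers taken in electronic energy above the reactant at its lowest located minimum at ωB97M-V/def2-TZVP//B3LYP-D3(BJ)/def2-SVP in the gas phase, came out 1.1 kcal/mol too large, which counts as a hit.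

How do the two barriers stand beside each other? The barrier in electronic energy above the reactant at its lowest located minimum at ωB97M-V/def2-TZVP//B3LYP-D3(BJ)/def2-SVP in the gas phase of the chair path lies 2.9 kcal/mol below that of the boat path, and the chair path is favoured over the boat path, of the paths computed.

What of the two products, seen from the reactant? The reaction energy in electronic energy between the separate, relaxed molecules of the two sides at ωB97M-V/def2-TZVP//B3LYP-D3(BJ)/def2-SVP in the gas phase on the boat path, 10.7 kcal/mol, and that on the chair path, 11.2 kcal/mol, are about the same.

Where on the way do the two saddle points stand? Charges are IAO charges and bond orders are Wiberg bond orders in the IAO basis, at B3LYP-D3(BJ)/def2-SVP. In the calculation, the transition state is central in both paths.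

How do the breaking bond and the forming bond compare at each saddle point? At the chair transition state, O5-C13 is further along than C1-C3, and O5-C13 is further along than C1-C3 at the boat transition state.

What of the synchronicity of each path? The synchronicity at the chair transition state, 0.68, is larger than that at the boat transition state, 0.61.

The share of bond change and the charges on the reacting atoms are the next quantities to set side by side. The two paths are about the same in the mean share of their change in bond order that the two forming and breaking bonds have made, the charge on C1, the charge on O5, the charge on C13 and the charge on C3, all at the transition state.

A final look goes to the energies from the geometry optimisations themselves. The barrier in electronic energy above the reactant at its lowest located minimum at B3LYP-D3(BJ)/def2-SVP in the gas phase on the chair path, 34.1 kcal/mol, is lower than that on the boat path, 35.7 kcal/mol.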